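Straight off the drawing: in `COC(=O)C[N+:3](=[CH2:5])[O-:9]`, N3 carries O9, the methylene end C5 and a second methylene bearing a methyl ester, while in `COC[C:4]#[N:1]`, C4 carries a methoxymethyl group and N1 is the bare terminal nitrogen of the cyano group. The whole step as drawn: `COC(=O)C[N+:3](=[CH2:5])[O-:9].COC[C:4]#[N:1]>>COC[C:4]1=[N:1][CH2:5][N:3](CC(=O)OC)[O:9]1`. As drawn, from left to right, this step is a 1,3-dipolar cycloaddition of a nitrone to a nitrile.

The left molecule is the nitrone, with a positive formal charge on N3, a negative formal charge on O9 and nothing on C5 beyond its two hydrogens. The right molecule is the nitrile, with C4-N1 as its triple bond. On the other side of the arrow stands one molecule, `COC[C:4]1=[N:1][CH2:5][N:3](CC(=O)OC)[O:9]1`, a ring of five atoms: one oxygen, two nitrogens and two carbons, with no formal charges. Two bonds are new there. C5-N1 forms, joining the methylene end of the nitrone to the nitrile nitrogen, and O9-C4 forms, joining the nitrone oxygen to the nitrile carbon. No pair of atoms comes apart in the drawing. C5-N3 drops to a single bond, and C4-N1 drops to a double bond, the one double bond of the ring. C5 ends up as a ring methylene between N3 and N1.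

Electronic energies in the gas phase are used throughout; the geometries come from B3LYP-D3(BJ)/def2-SVP and stay the same at both levels; a reaction energy is the difference between the separate, relaxed molecules of the two sides. This step's reaction energy is -30.7 kcal/mol at M06-2X/def2-TZVP and -31.8 kcal/mol at ωB97M-V/def2-TZVP: the reaction energy shifts by -1.1 kcal/mol. Among the 67 steps counted for this class, the same change of level shifts the reaction energy by -1.9 kcal/mol in the median, by -2.5 kcal/mol to -1.3 kcal/mol in eight of ten; among those counted, this step lies over that span. As to a further step of the class, the estimate of the reaction energy at ωB97M-V/def2-TZVP is the value at M06-2X/def2-TZVP less 1.9 kcal/mol, give or take 0.6 kcal/mol, that span's farthest reach from its median; that margin is on the change of level alone. This step by the rule: -30.7 kcal/mol less 1.9 kcal/mol comes to -32.6 kcal/mol; the value computed at ωB97M-V/def2-TZVP is -31.8 kcal/mol; the two values lie 0.8 kcal/mol apart, outside the margin.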